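In `CN(C)C(=O)[C@H:7]([CH3:9])[O:5][C:2](C(F)(F)F)=[O:1]>>CN(C)C(=O)[CH:7]=[CH2:9].FC(F)(F)[C:2](=[O:5])[OH:1]`, H9-O1 forms, H9-C9 breaks and C7-O5 breaks.

The step drawn here, read from left to right, is an ester pyrolysis (syn elimination of an acid from a carboxylic or carbonic ester).

What is the starting molecule? The reactant `[CH3:9][C@H:7]([O:5][C:2](=[O:1])C(F)(F)F)C(=O)N(C)C` is an ester of trifluoroacetic acid. Its acyl carbon C2 bears the trifluoromethyl group, the carbonyl oxygen O1 and the ester oxygen O5. O5 links C2 to C7. C7 is a stereocentre with four different substituents: O5, one hydrogen, the methyl carbon C9 and the carbonyl carbon of a dimethylamide group. C9 carries three hydrogens, and H9 is one of them.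

Where does H9 go? H9-C9 breaks and H9-O1 forms, so the hydrogen passes from the methyl carbon to the carbonyl oxygen of the ester. C7-O5 breaks in the same step. The two bonds that break stand on neighbouring atoms, C9 and C7. At the saddle point the reacting atoms H9, O1, C2, O5, C7 and C9 form a ring of six atoms.

Which bonds change their order? C9-C7 rises to a double bond. O5-C2 rises to a double bond, and C2-O1 drops to a single bond. The dimethylamide group and the trifluoromethyl group take part in none of these changes.

What is new in the products? In `[CH2:9]=[CH:7]C(=O)N(C)C` the new carbon-carbon double bond joins C7, which bears one hydrogen and the dimethylamide carbonyl, to C9, a methylene end with two hydrogens. The stereocentre at C7 is gone. In `[O:5]=[C:2]([OH:1])C(F)(F)F`, trifluoroacetic acid, O5 is the carbonyl oxygen on C2, and O1 bears the former H9 as the hydroxyl oxygen.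

Both barriers count from the reactant at its lowest located minimum, at B3LYP-D3(BJ)/def2-SVP in the gas phase, with geometries and harmonic frequencies of that level; in this class one molecule passes through the saddle point. Vibrations keep half a quantum each even at absolute zero: the zero-point energy; its change on the way to the saddle point goes into the barrier. 42.6 kcal/mol in electronic energy, 38.4 kcal/mol with zero-point energy: a correction of -4.2 kcal/mol. In the 208 reactions counted for this class the median correction is -4.7 kcal/mol, four in five from -5.1 kcal/mol to -4.2 kcal/mol. A margin of 0.5 kcal/mol around the electronic barrier less 4.7 kcal/mol took in at least four in five of these reactions: keep it for a further reaction. What the median correction gives here, 37.9 kcal/mol, misses the computed 38.4 kcal/mol by 0.5 kcal/mol: inside the margin.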